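Let us put the step on the board and read it slowly: `[N-:4]=[N+:5]=[O:8].C[C:6]#[C:3]Cc1ccccc1>>C[c:6]1[o:8][n:5][n:4][c:3]1Cc1ccccc1`. On the alkyne, C6 carries a methyl group, and C3 carries a methylene group that leads on to a phenyl ring. In the other molecule, N4 stands at one end with a formal negative charge, N5 sits in the middle with a formal positive charge, and O8 stands at the other end. In the product, O8-C6 is a new bond and N4-C3 is a new bond. The new ring holds five atoms: C6, O8, N5, N4 and C3, with the methyl group still on C6 and the methylene group still on C3.

As drawn, from left to right, this step is a 1,3-dipolar cycloaddition of nitrous oxide to an alkyne.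

Now, what do we mean when we say "the barrier" of this one saddle point? How high is it, and how far does the number move with the kind of energy, the level and the medium? Let us fix our starting convention: unless something else is named, barriers are counted from the separated molecules and given in electronic energy, in the gas phase, at ωB97M-V/def2-TZVP//B3LYP-D3(BJ)/def2-SVP. On that footing the calculation gives a barrier that comes to 28.4 kcal/mol above the separated molecules, in electronic energy at ωB97M-V/def2-TZVP//B3LYP-D3(BJ)/def2-SVP in the gas phase.

We take the kinds of energy one at a time. The first stop is a barrier that comes to 29.0 kcal/mol above the separated molecules, in electronic energy with zero-point energy at ωB97M-V/def2-TZVP//B3LYP-D3(BJ)/def2-SVP in the gas phase. Our next entry on the board is a barrier that comes to 28.3 kcal/mol above the separated molecules, in enthalpy at ωB97M-V/def2-TZVP//B3LYP-D3(BJ)/def2-SVP in the gas phase. Then we come to a barrier that comes to 40.5 kcal/mol above the separated molecules, in free energy (harmonic, 1 atm) at ωB97M-V/def2-TZVP//B3LYP-D3(BJ)/def2-SVP in the gas phase. Beside it we note the change of standard state, with a barrier that comes to 38.6 kcal/mol above the separated molecules, in free energy (harmonic, 1 M) at ωB97M-V/def2-TZVP//B3LYP-D3(BJ)/def2-SVP in the gas phase.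

The soft vibrations get a treatment of their own. The scheme after Grimme places the entropy of each vibration between that of a harmonic oscillator and that of a free rotor, the closer to the rotor the softer the vibration, while zero-point energy and enthalpy stay harmonic. With this scheme we write down a barrier that comes to 40.5 kcal/mol above the separated molecules, in free energy (low modes after Grimme, 1 atm) at ωB97M-V/def2-TZVP//B3LYP-D3(BJ)/def2-SVP in the gas phase. The other standard state brings us to a barrier that comes to 38.6 kcal/mol above the separated molecules, in free energy (low modes after Grimme, 1 M) at ωB97M-V/def2-TZVP//B3LYP-D3(BJ)/def2-SVP in the gas phase.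

What happens when the geometries stay and the method changes? With the saddle point and the minima on both sides kept as optimised at B3LYP-D3(BJ)/def2-SVP, the barrier in electronic energy above the separated molecules in the gas phase comes to 23.0 kcal/mol at B3LYP-D3(BJ)/def2-SVP, 32.0 kcal/mol at M06-2X/def2-TZVP, 23.9 kcal/mol at PBE0-D3(BJ)/def2-SVP, 26.2 kcal/mol at PBE0-D3(BJ)/def2-TZVP and 28.4 kcal/mol at ωB97M-V/def2-TZVP. Let us take the differences in turn. Set against B3LYP-D3(BJ)/def2-SVP, M06-2X/def2-TZVP//B3LYP-D3(BJ)/def2-SVP raises the barrier, counted from the separated molecules, by 9.0 kcal/mol; both barriers are in electronic energy in the gas phase. The next entry runs: set against B3LYP-D3(BJ)/def2-SVP, PBE0-D3(BJ)/def2-SVP//B3LYP-D3(BJ)/def2-SVP moves the barrier, counted from the separated molecules, by 0.9 kcal/mol: the two values count as about the same; both barriers are in electronic energy in the gas phase. The last of the three pairs up like this: set against B3LYP-D3(BJ)/def2-SVP, PBE0-D3(BJ)/def2-TZVP//B3LYP-D3(BJ)/def2-SVP raises the barrier, counted from the separated molecules, by 3.2 kcal/mol; both barriers are in electronic energy in the gas phase.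

And what of a continuum around the molecules? At B3LYP-D3(BJ)/def2-SVP, in electronic energy, a conductor-like polarizable continuum model of acetonitrile in place of the gas phase raises the barrier, counted from the separated molecules, by 1.6 kcal/mol. With the second model of that solvent, at B3LYP-D3(BJ)/def2-SVP, in electronic energy, the SMD (solvation model based on density) continuum model of acetonitrile in place of the gas phase moves the barrier, counted from the separated molecules, by 0.9 kcal/mol: the two values count as about the same. We turn to the other solvent on the board. At B3LYP-D3(BJ)/def2-SVP, in electronic energy, a conductor-like polarizable continuum model of toluene in place of the gas phase moves the barrier, counted from the separated molecules, by 0.9 kcal/mol: the two values count as about the same. Its second model completes the set: at B3LYP-D3(BJ)/def2-SVP, in electronic energy, the SMD (solvation model based on density) continuum model of toluene in place of the gas phase moves the barrier, counted from the separated molecules, by 0.4 kcal/mol: the two values count as about the same.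

Where does the step lead?

The path has a reaction energy that comes to -40.3 kcal/mol between the minima at the two ends of the path, in electronic energy at B3LYP-D3(BJ)/def2-SVP in the gas phase.

The step ends with a reaction energy that comes to -42.8 kcal/mol between the minima at the two ends of the path, in electronic energy at ωB97M-V/def2-TZVP//B3LYP-D3(BJ)/def2-SVP in the gas phase.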